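`CS/[CH:2]=[CH:1]/[CH:4]=[CH2:3].C[C:9]#[C:5]C#N>>CS[C@@H:2]1[CH:1]=[CH:4][CH2:3][C:9](C)=[C:5]1C#N`

`C/[CH:2]=[CH:1]/[CH:4]=[CH2:3].C[C:9]#[C:5]C#N>>C[C@@H:2]1[CH:1]=[CH:4][CH2:3][C:9](C)=[C:5]1C#N`

The two reactions drawn here belong to one class: read from left to right, each is a Diels-Alder reaction with an alkyne as the dienophile.

The single change between the two structures is the group on C2: a methylthio group, bound through its sulfur atom, in the methylthio member, and a methyl group in the methyl member. Each diene is an open chain of four carbons, running C3, C4, C1, C2, with double bonds at C3-C4 and C1-C2; C3 is an unsubstituted methylene end, and C2 is the opposite end, which bears the varied group. The dienophile is the same molecule in both members: an alkyne whose triple bond C9-C5 carries a methyl group on C9 and a cyano group on C5. In both members, two bonds form, C3-C9 and C2-C5, and no bond breaks. C3-C4 and C1-C2 each drop to a single bond, C4-C1 rises to a double bond, and C9-C5 becomes a double bond. The varied group therefore stands directly on an atom that gains a bond, and that bond joins it to the cyano-bearing C5. Each product is a six-membered ring of C2, C1, C4, C3, C9 and C5, with a methylene at C3. C2 is a stereocentre holding one hydrogen and the varied group, drawn in a single configuration.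

Two barriers that lie 1.0 kcal/mol or less apart count as too close to call; each structure is the one optimised in the gas phase, with the solvent model added by a single-point calculation; either member's barrier starts from the separated molecules; the kind of energy and the level stay the same throughout: electronic energy, at B3LYP-D3(BJ)/def2-SVP.

In the gas phase one finds a barrier of 12.3 kcal/mol for the methylthio member and of 14.8 kcal/mol for the methyl member; the gap is 2.5 kcal/mol, and the lower barrier is the methylthio member's.

In a conductor-like polarizable continuum model of acetonitrile, the methylthio member has a barrier of 12.5 kcal/mol and the methyl member one of 15.0 kcal/mol: the methylthio member has the lower barrier, by 2.5 kcal/mol.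

Set against the gas phase, the conductor-like model of acetonitrile moves the methylthio member's barrier by +0.2 kcal/mol and the methyl member's by +0.2 kcal/mol; the gap, the methyl member's barrier less the methylthio member's, stays at +2.5 kcal/mol: unchanged to the tenth.

With 195 pairs of 214 reactions of this class counted, a single barrier moves by a median of 0.7 kcal/mol, the gap of a pair by a median of 0.5 kcal/mol, signs left aside; eight of ten gaps stay within 0.9 kcal/mol; of the 122 pairs with a called gap in the gas phase the order is the same in the conductor-like model of acetonitrile for 108, the other way round for none and too close to call for 14; this pair is one of those counted.

Turning to a further pair of the class, the estimate of the gap in the conductor-like model of acetonitrile is the gap in the gas phase, to within 0.9 kcal/mol in eight cases of ten; the barriers themselves move somewhat further: 0.7 kcal/mol in the median against 0.5 kcal/mol, less than twice as far; the 0.9 kcal/mol comes from the spread of the gaps' moves and says nothing of the error of the continuum model.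

For this pair the gap's move is 0.0 kcal/mol: within the 0.9 kcal/mol that covers eight cases of ten; and the order stands: the lower barrier is the methylthio member's in the gas phase and in the conductor-like model of acetonitrile.

How often such an estimate holds was counted on some computed cases of the class; for further cases it may hold less often.

Outside that comparison, on the same geometries, the more reliable ωB97M-V/def2-TZVP gives gas-phase barriers of 20.7 kcal/mol for the methylthio member and 22.1 kcal/mol for the methyl member.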